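`COC(OC)[C@H:1]1[C:5](=O)[CH:6]=[C:9]1c1ccccc1`

A dimethyl acetal group and one hydrogen sit on C1, the carbonyl oxygen sits on C5, one hydrogen sits on C6, and a phenyl group sits on C9, with C6 and C9 joined by a double bond. These atoms make up a ring of four carbons in the drawn reactant. The step is drawn as `COC(OC)[C@H:1]1[C:5](=O)[CH:6]=[C:9]1c1ccccc1>>COC(OC)/[CH:1]=[C:9](\c1ccccc1)[CH:6]=[C:5]=O`. As drawn, from left to right, this step is an electrocyclic ring opening of a cyclobutenone to a vinylketene. As drawn, C5-C1 breaks, C9-C1 rises to a double bond, C6-C9 drops to a single bond, and C5-C6 rises to a double bond. The drawn chain runs from the acetal carbon through C1, C9 and C6 to C5, and the phenyl group stays on C9.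

From these structures the forecaster reasoned that the conjugation of the phenyl group would be partly developed at the transition state. The forecaster judged that the neutral acetal group on C1 would neither hinder the opening nor help it strongly. The forecaster inferred the height of the barrier from these two features. The forecaster pictured the stretching of C5-C1 and the twist at C1 as synchronous, so that the transition state would lie centrally between the two ends. The path was thought to pass through that single transition state in one continuous stage.

For the numbers that come next, unless something else is named, an energy here is an electronic energy at B3LYP-D3(BJ)/def2-SVP in the gas phase, and a barrier is counted from the minimum at the reactant end of the path. Likewise, the bond orders are of Wiberg's kind, in the IAO basis. In the calculation, C5-C1 is the bond to watch, and at 23% of the stretch of the path in which the bonds change the electronic energy at B3LYP-D3(BJ)/def2-SVP in the gas phase is 15.1 kcal/mol above the minimum at the reactant end of the path, with C5-C1 at 1.76 Å (bond order 0.79). Where does the transition state lie? The transition state comes at 61% of the stretch of the path in which the bonds change. How long is C5-C1 at that saddle point? At 61% of the stretch of the path in which the bonds change the electronic energy at B3LYP-D3(BJ)/def2-SVP in the gas phase is 26.0 kcal/mol above the minimum at the reactant end of the path, with C5-C1 at 2.13 Å (bond order 0.40). For the climb as a whole the calculation gives a barrier of 26.0 kcal/mol in electronic energy above the minimum at the reactant end of the path at B3LYP-D3(BJ)/def2-SVP in the gas phase. Beside it stands a barrier of 27.5 kcal/mol in electronic energy above the minimum at the reactant end of the path at ωB97M-V/def2-TZVP//B3LYP-D3(BJ)/def2-SVP in the gas phase. On the height of the climb, the blind forecast of 27.0 kcal/mol for the barrier in electronic energy above the minimum at the reactant end of the path at B3LYP-D3(BJ)/def2-SVP in the gas phase came out 1.0 kcal/mol too high, which counts as a hit. And the breaking bond C5-C1? C5-C1 reaches half of its change at 55% of the stretch of the path in which the bonds change. The blind forecast that the transition state would be central holds: judged by how far the bond changes have come, the transition state is central. Then C5-C1 comes up again, and at 75% of the stretch of the path in which the bonds change the electronic energy at B3LYP-D3(BJ)/def2-SVP in the gas phase is 23.6 kcal/mol above the minimum at the reactant end of the path, with C5-C1 at 2.27 Å (bond order 0.23). At 75% of that stretch the path is not yet at its end: the energy there lies 18.1 kcal/mol above the minimum at the product end of the path. The step as a whole has a 5.5 kcal/mol reaction energy in electronic energy between the minima at the two ends of the path at B3LYP-D3(BJ)/def2-SVP in the gas phase. The blind forecast that the path would run in one stage holds: along the path the bonds change in one stage.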